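`[H]/N=[CH:2]\C.C=[CH:5][NH2:8]`

Four atoms make up the ring in which the bonds change: C2, H2, C5 and N8. The first reaction is `[H]/N=[CH:2]\C.C=[CH:5][NH2:8]>>[H]/N=[C:2](\C)[NH2:8].C=[CH2:5]`. In the reactants C2 carries H2 and C5 carries the amino nitrogen N8. In the products the two have changed places: C2-N8 forms and H2-C5 forms, while C2-H2 breaks and N8-C5 breaks.

What is changed between the two members? In the hydrogen member the amine partner is `C=[CH:5][NH2:8]`, in the methyl member it is `C=[C:5](C)[NH2:8]`. The varied group stands on C5 itself, an atom of the ring that gives up N8 and takes on H2. The imine partner `[H]/N=C\C` is identical in both.

What does a methyl group on a reacting carbon do to the barrier? And does it shift how far any of the four bonds has come at the saddle point?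

To the energies a word on convention: energies are given in electronic energy at B3LYP-D3/TZVP in the gas phase, unless something else is named, and a barrier is counted from the separate reactants, each as the data set optimised it on its own. The energies are the RGD1 data set's own, at B3LYP-D3/TZVP; the set assigned each saddle point to its reaction with a trained classifier and reports no path followed from any of them at a DFT level; bond orders and charges are ours, at B3LYP-D3(BJ)/def2-SVP on the data set's geometries.

How high is the barrier in each case? The calculation gives this result: the barrier in electronic energy at B3LYP-D3/TZVP in the gas phase (above the separate reactants, each as the data set optimised it on its own) for the hydrogen member, 75.5 kcal/mol, and that for the methyl member, 75.3 kcal/mol, are about the same. For the difference itself, the barrier in electronic energy at B3LYP-D3/TZVP in the gas phase (above the separate reactants, each as the data set optimised it on its own) of the methyl member and that of the hydrogen member lie 0.2 kcal/mol apart, which counts as about the same.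

Now the saddle points. On the measure used, the bond orders are of Wiberg's kind, in the IAO basis, at B3LYP-D3(BJ)/def2-SVP on the data set's geometries. The group stands on C5. The bond to ask about next is the one from C5 to nitrogen, which breaks. According to the calculation, the share of its change in bond order that N8-C5 has made at the transition state of the hydrogen member, 24%, and the share of its change in bond order that C5-N8 has made at the transition state of the methyl member, 24%, are about the same. In length, N8-C5 at the transition state of the hydrogen member, 1.51 Å, and C5-N8 at the transition state of the methyl member, 1.52 Å, are about the same.

What of the other bond at C5, the one to the incoming hydrogen? Here the calculation finds that the share of its change in bond order that H2-C5 has made at the transition state of the hydrogen member, 46%, and the share of its change in bond order that C5-H2 has made at the transition state of the methyl member, 46%, are about the same, and H2-C5 at the transition state of the hydrogen member, 1.45 Å, and C5-H2 at the transition state of the methyl member, 1.44 Å, are about the same. Within each member the two bonds at C5 can be set side by side: H2-C5 is further along than N8-C5 at the transition state of the hydrogen member, and at the transition state of the methyl member, C5-N8 is less advanced than C5-H2.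

How do things stand at C2, across the ring from the varied group? For the bond to nitrogen the calculation finds that the share of its change in bond order that C2-N8 has made at the transition state of the hydrogen member, 70%, and the share of its change in bond order that N8-C2 has made at the transition state of the methyl member, 71%, are about the same, and C2-N8 at the transition state of the hydrogen member, 1.53 Å, and N8-C2 at the transition state of the methyl member, 1.53 Å, are about the same. For the bond to hydrogen, the share of its change in bond order that C2-H2 has made at the transition state of the hydrogen member, 65%, and that at the transition state of the methyl member, 66%, are about the same, and C2-H2 at the transition state of the hydrogen member, 1.57 Å, and that bond at the transition state of the methyl member, 1.58 Å, are about the same.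

How do the two bonds of N8 compare within one saddle point? In the calculation C2-N8 is further along than N8-C5 at the transition state of the hydrogen member, and N8-C2 is further along than C5-N8 at the transition state of the methyl member. Of the two new bonds, C2-N8 is further along than H2-C5 at the transition state of the hydrogen member, and N8-C2 is further along than C5-H2 at the transition state of the methyl member.

Where does the saddle point lie between the two sides? The calculation finds that the transition state is central in both members.

And what does the step give back in energy? By the calculation, the reaction energy in electronic energy at B3LYP-D3/TZVP in the gas phase (between the molecules of the two sides, each as the data set optimised it on its own) for the hydrogen member, -9.2 kcal/mol, and that for the methyl member, -8.4 kcal/mol, are about the same.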